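A: Which groups sit at the reacting atoms of this step, and which bonds change between them?

B: Start from the reaction as drawn: `Fc1ccc([C:5]#[N+:2][CH2-:7])cc1.CC[C:1]#[CH:3]>>CC[C:1]1=[CH:3][C:5](c2ccc(F)cc2)=[N:2][CH2:7]1`. As drawn, from left to right, this step is a 1,3-dipolar cycloaddition of a nitrile ylide to an alkyne. Take the molecule `Fc1ccc([C:5]#[N+:2][CH2-:7])cc1`. Its reacting atoms form the chain C5, N2, C7. C5 bears a phenyl ring with a fluorine para to it and is triple-bonded to N2, which carries the formal positive charge. C7 is a methylene end with the formal negative charge. The other molecule, `CC[C:1]#[CH:3]`, is a terminal alkyne: C3 bears one hydrogen, and C1 bears an ethyl group. Two bonds form. C5-C3 is a new bond that joins the aryl-bearing end of the chain to the hydrogen-bearing alkyne carbon. C7-C1 is a new bond that joins the methylene end to the ethyl-bearing alkyne carbon. C3-C1 drops to a double bond. N2 ends up double-bonded to C5, and neither N2 nor C7 holds a formal charge any more. The product, `CC[C:1]1=[CH:3][C:5](c2ccc(F)cc2)=[N:2][CH2:7]1`, is a five-membered ring.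

Each barrier stands above the separated molecules; every barrier here is an electronic energy at B3LYP-D3(BJ)/def2-SVP; the geometries are those optimised in the gas phase, and a solvent model enters by single-point energies on them. This step has a barrier of 7.1 kcal/mol in the gas phase and one of 8.6 kcal/mol in a conductor-like polarizable continuum model of acetonitrile: the change of medium shifts the barrier by +1.5 kcal/mol. Across the 305 steps counted in this class, the same change of medium shifts the barrier by +1.8 kcal/mol in the median, and by +1.1 kcal/mol to +2.6 kcal/mol in eight of ten; this step belongs to those counted and lies within that span. For a further step that belongs to this class, the barrier in the gas phase plus 1.8 kcal/mol serves as the estimate of the one in the conductor-like model of acetonitrile; the margin on that is 0.8 kcal/mol, the farthest that the span runs from its median; the margin is as wide as the shift scatters in the class and says nothing of a model's accuracy. Taking this step as the case, 7.1 kcal/mol plus 1.8 kcal/mol is 8.9 kcal/mol, and the calculation in the conductor-like model of acetonitrile has 8.6 kcal/mol; the two lie 0.3 kcal/mol apart, inside the margin; with nothing added the gap would be 1.5 kcal/mol.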